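Which bonds change in the step `Fc1ccc([C:6]2=[CH:1][C@@H:8]([SiH3:3])[CH:7]=[CH:9]2)cc1>>Fc1ccc([C:6]2=[CH:9][C@H:7]([SiH3:3])[CH:8]=[CH:1]2)cc1`, and what barrier does the calculation give for it?

Si3-C7 has to be made and Si3-C8 has to be broken. As drawn, from left to right, this step is a [1,5]-sigmatropic shift of a silyl group around a cyclopentadiene ring.

The reactant is a cyclopentadiene: a five-membered carbon ring that runs C6, C1, C8, C7, C9 and back to C6. Its two ring double bonds are C6-C1 and C7-C9, and the single bond C9-C6 joins them. C8 is the saturated ring carbon and a stereocentre: it carries the silyl group, with silicon as Si3, and one hydrogen. C1, C7 and C9 each carry one hydrogen. C6 carries a para-fluorophenyl group, with fluorine on the benzene ring opposite the point of attachment. C1 stands between C6 and C8, and C9 stands between C6 and C7. The aryl group on C6 therefore stands two ring bonds from C8 by way of C1, and two ring bonds from C7 by way of C9. C7 and C8 are direct neighbours in the ring, so silicon ends up on the adjacent ring carbon.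

Around the rest of the ring, C8-C1 rises to a double bond and C9-C6 rises to a double bond, while C7-C9 drops to a single bond and C6-C1 drops to a single bond. In the product, C7 is the saturated stereocentre, bearing the silyl group and one hydrogen, and C8 bears one hydrogen alone. The aryl group stays on C6. As drawn, the product is the mirror image of the reactant.

Barriers from the reactant at its lowest located minimum, in electronic energy, in the gas phase, on geometries optimised at B3LYP-D3(BJ)/def2-SVP. From B3LYP-D3(BJ)/def2-SVP to B3LYP-D3(BJ)/def2-TZVP this step's barrier goes from 14.4 kcal/mol to 14.3 kcal/mol: by -0.1 kcal/mol. For that change the class's median is -0.1 kcal/mol over 212 steps computed alike; eight of ten lie between -0.5 kcal/mol and +0.3 kcal/mol; this step lies inside that span. Between B3LYP-D3(BJ)/def2-SVP and B3LYP-D3(BJ)/def2-TZVP the class's median move is small, -0.1 kcal/mol: on a next step of this class computed alike it is the allowance that counts: 0.4 kcal/mol around the barrier at B3LYP-D3(BJ)/def2-SVP with the median added, as in eight of ten or more of these steps. Tried on this step: 14.3 kcal/mol expected, 14.3 kcal/mol found at B3LYP-D3(BJ)/def2-TZVP: off by 0.0 kcal/mol, inside the allowance.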